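Let us put the step on the board, `FC(F)(F)/[CH:5]=[CH:9]/COC/[CH:2]=[CH:3]/[CH:8]=[CH:7]/F>>FC(F)(F)[C@@H:5]1[C@@H:7](F)[CH:8]=[CH:3][C@H:2]2COC[C@H:9]21`: two bonds have to be made, C7-C5 and C2-C9, and the drawing breaks none. C7 carries the fluorine and stands at one end of the chain C7, C8, C3, C2, whose double bonds are C7-C8 and C3-C2. C9 and C5 share the remaining double bond. C5 bears the trifluoromethyl group, and C9 is tied back to C2 through a methylene, the ether oxygen and a second methylene. In the same step, C7-C8, C3-C2 and C5-C9 each drop to a single bond, and C8-C3 rises to a double bond. The product `F[C@H]1C=C[C@H]2COC[C@H]2[C@@H]1C(F)(F)F` has a six-membered ring fused to a five-membered ring that holds the oxygen.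

The step drawn here, read from left to right, is an intramolecular Diels-Alder reaction.

So what do we write down as the barrier of this one saddle point? How far does that number move when we change the kind of energy, and how far when we change the level of theory?

To have a common starting line, the level is ωB97M-V/def2-TZVP//B3LYP-D3(BJ)/def2-SVP in the gas phase, the energies are given in electronic energy and a barrier is counted from the reactant at its lowest located minimum, unless something else is named. Our starting value from the calculation is a 26.5 kcal/mol barrier above the reactant at its lowest located minimum, in electronic energy at ωB97M-V/def2-TZVP//B3LYP-D3(BJ)/def2-SVP in the gas phase.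

Now we walk through the kinds of energy. Zero-point energy is the vibrational energy a molecule keeps even at absolute zero. Including it brings us to a 27.3 kcal/mol barrier above the reactant at its lowest located minimum, in electronic energy with zero-point energy at ωB97M-V/def2-TZVP//B3LYP-D3(BJ)/def2-SVP in the gas phase. Enthalpy comes next, with a 25.9 kcal/mol barrier above the reactant at its lowest located minimum, in enthalpy at ωB97M-V/def2-TZVP//B3LYP-D3(BJ)/def2-SVP in the gas phase. The free energy then stands at a 31.0 kcal/mol barrier above the reactant at its lowest located minimum, in free energy (harmonic, 1 atm) at ωB97M-V/def2-TZVP//B3LYP-D3(BJ)/def2-SVP in the gas phase. The low-mode treatment gives a 29.7 kcal/mol barrier above the reactant at its lowest located minimum, in free energy (low modes after Grimme, 1 atm) at ωB97M-V/def2-TZVP//B3LYP-D3(BJ)/def2-SVP in the gas phase. Now we change the standard state and return to the harmonic treatment, which gives a 31.0 kcal/mol barrier above the reactant at its lowest located minimum, in free energy (harmonic, 1 M) at ωB97M-V/def2-TZVP//B3LYP-D3(BJ)/def2-SVP in the gas phase. With the low modes treated again, we write a 29.7 kcal/mol barrier above the reactant at its lowest located minimum, in free energy (low modes after Grimme, 1 M) at ωB97M-V/def2-TZVP//B3LYP-D3(BJ)/def2-SVP in the gas phase.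

Next we hold the geometries still and change the level. Side by side, on the geometries optimised at B3LYP-D3(BJ)/def2-SVP, the saddle point's and those of the minima on both sides, the barrier in electronic energy above the reactant at its lowest located minimum in the gas phase comes to 21.0 kcal/mol at B3LYP-D3(BJ)/def2-SVP, 25.0 kcal/mol at B3LYP-D3(BJ)/def2-TZVP, 22.2 kcal/mol at PBE0-D3(BJ)/def2-TZVP and 26.5 kcal/mol at ωB97M-V/def2-TZVP. We can also read these against the level of the geometries. Along one line, in electronic energy in the gas phase, the change from B3LYP-D3(BJ)/def2-SVP to B3LYP-D3(BJ)/def2-TZVP//B3LYP-D3(BJ)/def2-SVP raises the barrier, counted from the reactant at its lowest located minimum, by 4.0 kcal/mol. Along the other, in electronic energy in the gas phase, the change from B3LYP-D3(BJ)/def2-SVP to PBE0-D3(BJ)/def2-TZVP//B3LYP-D3(BJ)/def2-SVP raises the barrier, counted from the reactant at its lowest located minimum, by 1.2 kcal/mol.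

Where does the step lead? The step has a -43.4 kcal/mol reaction energy between the minima at the two ends of the path, in electronic energy at ωB97M-V/def2-TZVP//B3LYP-D3(BJ)/def2-SVP in the gas phase. The calculation also reports a -39.0 kcal/mol reaction energy between the minima at the two ends of the path, in electronic energy at B3LYP-D3(BJ)/def2-SVP in the gas phase.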